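`C[Se@:7](=[O:2])[CH2:6][CH2:5]c1ccco1`

H5-O2 has to be made, and H5-C5 and C6-Se7 have to be broken. The step, as drawn, is `C[Se@:7](=[O:2])[CH2:6][CH2:5]c1ccco1>>C[Se:7][OH:2].c1coc([CH:5]=[CH2:6])c1`. The step drawn here, read from left to right, is a selenoxide syn elimination.

Read the starting material from the selenium outward. Se7 carries a methyl group, a double bond to O2 and a two-carbon chain. C6 is the chain carbon joined to Se7, and C5, joined to C6, carries the furan ring and, among its hydrogens, H5. On the right stand two separate molecules. The former H5 is bonded to O2 and O2 to Se7 in `C[Se:7][OH:2]`. C5 and C6 are joined by a double bond in `[CH2:6]=[CH:5]c1ccco1`, with the furan ring still on C5. So C5-C6 rises to a double bond and Se7-O2 drops to a single bond. The oxygen that takes H5 is the one already on the selenium, and nothing comes in from outside. The reacting atoms C5, H5, O2, Se7 and C6 form a ring of five atoms at the transition state.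

That much comes from the drawing alone. The rest has to be followed along the path, starting from the reactant end. What follows is electronic energy at B3LYP-D3(BJ)/def2-SVP in the gas phase wherever nothing else is named, with each barrier counted from the minimum at the reactant end of the path. Also, the bond orders are of Wiberg's kind, in the IAO basis and the charges are IAO charges.

Watch H5 with its two partners, C5 and O2, and watch C6-Se7 as well. 26% into the stretch of the path in which the bonds change, the electronic energy at B3LYP-D3(BJ)/def2-SVP in the gas phase stands at 12.4 kcal/mol above the minimum at the reactant end of the path; H5-O2 is 1.57 Å long (bond order 0.18), H5-C5 is 1.15 Å long (0.72), C6-Se7 is 2.31 Å long (0.69).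

Where does the transition state lie? The transition state lies at 37% of the stretch of the path in which the bonds change.

How high is the climb to it? The calculation gives a barrier of 15.8 kcal/mol in electronic energy above the minimum at the reactant end of the path at B3LYP-D3(BJ)/def2-SVP in the gas phase. Right beside it stands a barrier of 23.1 kcal/mol in electronic energy above the minimum at the reactant end of the path at ωB97M-V/def2-TZVP//B3LYP-D3(BJ)/def2-SVP in the gas phase.

How far have the bond changes come at that saddle point? Judged by how far the bond changes have come at the transition state, 44% on average (under 40% early, over 60% late), the transition state is central; the per cent of the stretch says where it lies on the way, which is another measure.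

Do H5-C5 and H5-O2 change together, or one after the other? Along the path H5-C5 and H5-O2 change together.

And where does each of the three drawn bonds reach its midpoint? H5-O2 is half changed at 37% of the stretch of the path in which the bonds change; H5-C5 is half changed at 37% of that stretch; C6-Se7 is half changed at 42% of that stretch.

Now turn to the other side of the barrier and look at H5 once more, then at C6 and Se7. 98% into the stretch of the path in which the bonds change, the electronic energy at B3LYP-D3(BJ)/def2-SVP in the gas phase stands at 4.6 kcal/mol below the minimum at the reactant end of the path; H5-O2 is 0.98 Å long (bond order 0.82), H5-C5 is 2.04 Å long (0.04), C6-Se7 is 2.89 Å long (0.09).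

The point at 98% of that stretch is not the path's end: its energy stands 5.8 kcal/mol above the minimum at the product end of the path. Over the whole step the calculation finds a reaction energy in electronic energy between the minima at the two ends of the path at B3LYP-D3(BJ)/def2-SVP in the gas phase that comes to -10.4 kcal/mol.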